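`CC[C@]1(C(=O)OC)C[C@@H:1]2[CH:3]=[N:9][C@H:7]1[N:6]=[N:2]2>>CC[C@]1(C(=O)OC)C[CH:1]=[CH:3][N:9]=[CH:7]1.[N:2]#[N:6]`

`COC(=O)[C@]1(SC)C[C@H:1]2[CH:3]=[N:9][C@@H:7]1[N:6]=[N:2]2>>COC(=O)[C@]1(SC)C[CH:1]=[CH:3][N:9]=[CH:7]1.[N:2]#[N:6]`

The two reactions drawn here belong to one class: read from left to right, each is a retro-Diels-Alder loss of dinitrogen from the bridged adduct of an azine and an alkene or allene.

The two structures differ in a single group: the ethyl member bears an ethyl group at the position where the methylthio member bears a methylthio group, attached through its sulfur atom. That group stands on an unlabelled quaternary ring carbon, which also carries a methyl ester group and is bonded to C7 and to an unlabelled ring methylene; this methylene is bonded to C1. Each reactant is a bicyclic molecule with C1 and C7 as bridgeheads, joined by three bridges of two atoms each: N2 and N6, double-bonded to each other; C3 and N9, also double-bonded to each other; and the two unlabelled carbons. In both members C1-N2 and N6-C7 break, and no new connection between atoms forms. C1-C3 rises to a double bond, C7-N9 rises to a double bond, N9-C3 drops to a single bond, and N2-N6 rises to a triple bond. The carbon bearing the changed group is a direct neighbour of C7, an atom that loses a bond. Each reaction gives dinitrogen, from N2 and N6, and a six-membered ring of five carbons and N9, in which the quaternary carbon still bears the changed group and the methyl ester group.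

The numbers compared are electronic energies in the gas phase; one set of geometries, from B3LYP-D3(BJ)/def2-SVP, serves both levels; the zero of both barriers is the reactant at its lowest located minimum; at 1.0 kcal/mol or less a gap counts as too close to call.

The ethyl member comes to a barrier of 7.4 kcal/mol at B3LYP/def2-SVP, the methylthio member to one of 8.7 kcal/mol; the ethyl member's is the lower by 1.3 kcal/mol.

For the ethyl member the barrier at B3LYP-D3(BJ)/def2-SVP is 7.6 kcal/mol, for the methylthio member it is 8.6 kcal/mol: the two lie 1.0 kcal/mol apart, too close to call.

Set against B3LYP/def2-SVP, B3LYP-D3(BJ)/def2-SVP moves the ethyl member's barrier by +0.2 kcal/mol and the methylthio member's by -0.1 kcal/mol; the gap between the two, counted as the methylthio member's barrier less the ethyl member's, changes from +1.3 kcal/mol to +1.0 kcal/mol, by 0.3 kcal/mol.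

Among 416 counted pairs that 385 reactions of the class form, 0.3 kcal/mol is the median size of a barrier's move and 0.1 kcal/mol that of a gap's; eight of ten gaps move by 0.3 kcal/mol or less; 70 of the pairs have a gap that is called at B3LYP/def2-SVP: at B3LYP-D3(BJ)/def2-SVP the order is kept in 51 of these, turned round in none and too close to call in 19; this pair is among those counted.

Should a further pair of this class come up, the gap at B3LYP-D3(BJ)/def2-SVP is estimated as the gap at B3LYP/def2-SVP, plus or minus 0.3 kcal/mol in eight cases of ten; a barrier by itself moves by 0.3 kcal/mol in the median, at least twice as far as a gap (0.1 kcal/mol); these numbers leave aside how near either level comes to the truth.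

This pair's gap moves by 0.3 kcal/mol, within the allowance of 0.3 kcal/mol; the order of the two is called at B3LYP/def2-SVP and too close to call at B3LYP-D3(BJ)/def2-SVP.

How often such an estimate holds was counted on some computed cases of the class; for further cases it may hold less often.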